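What happens, bond by bond, in this reaction: `[CH:2]#[N+:5][CH2-:3].C/[CH:6]=[CH:8]\C(F)(F)F>>C[C@H:6]1[CH2:3][N:5]=[CH:2][C@H:8]1C(F)(F)F`?

The step drawn here, read from left to right, is a 1,3-dipolar cycloaddition of a nitrile ylide to an alkene.

Let us take it slowly and start at the reactant end, with the two molecules just as they are drawn. The nitrile ylide is `[CH:2]#[N+:5][CH2-:3]`. C2 carries one hydrogen and is triply bonded to N5. N5 carries the formal plus charge, and C3, a methylene end joined to N5, carries the formal minus charge. The alkene is `C/[CH:6]=[CH:8]\C(F)(F)F`. Its double bond joins C6 and C8; C6 carries a methyl group, and C8 carries a trifluoromethyl group.

Now read the other side of the arrow, `C[C@H:6]1[CH2:3][N:5]=[CH:2][C@H:8]1C(F)(F)F`. Walk round the ring and count its atoms: C2, N5, C3, C6, C8, five in all. The methyl group is still on C6, and the trifluoromethyl group is still on C8. C6 and C8 are drawn as stereocentres, and the formal charges on N5 and C3 are gone. Comparing the two sides tells you what must change. Two bonds form: C2-C8 and C3-C6. C8-C6 drops to a single bond, and C2-N5 drops to a double bond.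

To follow this along the path, we need numbers, so here is how to read them. Unless something else is named, barriers are counted from the complex of the two partners and given in electronic energy, in the gas phase, at B3LYP-D3(BJ)/def2-SVP. The bond orders are of Wiberg's kind, in the IAO basis.

Keep your eye on two pairs of atoms, C2 with C8 and C3 with C6.

3% into the stretch of the path in which the bonds change, the electronic energy at B3LYP-D3(BJ)/def2-SVP in the gas phase stands at 3.6 kcal/mol above the complex of the two partners; C2-C8 is 2.76 Å long (bond order 0.06), C3-C6 is 2.84 Å long (0.06).

Now for the things that the drawing leaves open. Where does the transition state lie? 35% of the stretch of the path in which the bonds change lies before the transition state. The climb to that saddle point comes out as a barrier of 7.2 kcal/mol at B3LYP-D3(BJ)/def2-SVP in the gas phase, in electronic energy, above the complex of the two partners. Right beside it stands a barrier of 8.9 kcal/mol at ωB97M-V/def2-TZVP//B3LYP-D3(BJ)/def2-SVP in the gas phase, in electronic energy, above the complex of the two partners.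

How far have C2-C8 and C3-C6 come at the transition state? Early or late is judged here by the bond orders: on average the two forming bonds have come 23% of their way at the transition state (early under 40%, late over 60%), which makes it early; the place on the way, in per cent of the stretch, is a second measure.

You can also ask about the order of events. Do C2-C8 and C3-C6 change one after the other, or together? Along the path C3-C6 and C2-C8 change together. Bond by bond, C3-C6 reaches half of its change at 52% of the stretch of the path in which the bonds change, and C2-C8 reaches half of its change at 56% of that stretch. Along the path the bonds change in one stage.

Then look again at the same two pairs, C2 with C8 and C3 with C6.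

75% into the stretch of the path in which the bonds change, the electronic energy at B3LYP-D3(BJ)/def2-SVP in the gas phase stands at 21.5 kcal/mol below the complex of the two partners; C2-C8 is 1.96 Å long (bond order 0.74), C3-C6 is 1.97 Å long (0.80).

From the point at 75% of that stretch the energy has 44.8 kcal/mol yet to fall to the minimum at the product end of the path. The calculation gives a -66.3 kcal/mol reaction energy at B3LYP-D3(BJ)/def2-SVP in the gas phase, in electronic energy, between the minima at the two ends of the path.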